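`C[CH:3](C/[CH:1]=[CH:6]\N)[CH:9]=O`

An aldehyde group sits on C3, joined through its carbon C9, and C3 also bears a methyl group, a hydrogen and a methylene carbon. That methylene carbon links C3 to C1. C1 and C6 share a carbon-carbon double bond, and C6 bears an amino group. The reactant is an open chain with no ring. The reaction as drawn is `C[CH:3](C/[CH:1]=[CH:6]\N)[CH:9]=O>>C[CH:3]1C[CH:1]1[CH:6](N)[CH:9]=O`. What is called its class here: steps of two public data sets, computed anew, whose bonds form, break and change in order between the same elements and in the same pattern as this one's.

Which atoms carry the change? Four carbons do: C1, C3, C6 and C9. C1 bears a hydrogen and the methylene carbon beside its double bond. C6 bears a hydrogen and the amino nitrogen. C9 bears a hydrogen and the aldehyde oxygen, and C3-C9 is its one bond to carbon.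

Which bonds change? Two bonds form, C3-C1 and C9-C6. One bond breaks, C3-C9. C6-C1 drops to a single bond.

What shape do the reacting atoms take at the saddle point? C1, C3, C6 and C9 form a ring of four atoms there.

Which atoms keep their bonds as drawn? The methylene carbon stays bonded to both C3 and C1. The nitrogen stays on C6, the oxygen stays double-bonded to C9, and the methyl group stays on C3.

What is new in the product? C3, C1 and the methylene carbon now form a ring of three carbon atoms, a cyclopropane. C1 carries C6 as a side chain on that ring, and C6 now bears the amino group, the aldehyde group and a hydrogen.

On geometries from B3LYP-D3(BJ)/def2-SVP throughout: electronic energies in the gas phase, with barriers from the minimum at the reactant end of the path. This step's barrier is 75.3 kcal/mol at M06-2X/def2-TZVP and 76.7 kcal/mol at ωB97M-V/def2-TZVP: it moves by +1.4 kcal/mol. For that change the class's median is +0.8 kcal/mol over 256 steps computed alike; eight of ten lie between -0.4 kcal/mol and +2.1 kcal/mol; this step lies inside that span. Add the class's median to a barrier at M06-2X/def2-TZVP: in eight of ten or more of these steps the sum lay within 1.3 kcal/mol of the barrier at ωB97M-V/def2-TZVP; on a next step of the class allow for as much. For this step too the sum came within the allowance: 76.1 kcal/mol, 0.6 kcal/mol from its barrier at ωB97M-V/def2-TZVP; taken as it is, the barrier at M06-2X/def2-TZVP misses that at ωB97M-V/def2-TZVP by 1.4 kcal/mol; this step is itself among the 256 steps counted.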